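The exam asks first which bonds form and break, and the drawing gives the answer for this step, in which an aryl bromide meets a copper complex: `O=c1n(Cc2cccc(F)c2)nnn1-c1cc[c:4]([Br:5])cc1.[Cu:1]<-1([N:2]2CCCC2=[O:6])<-[NH](C)CC[NH:3]1C>>[Cu:1]<-1([Br:5])([c:4]2ccc(cc2)-n2c(=O)n(nn2)Cc2cccc(c2)F)(<-[NH](CC[NH:3]1C)C)[N:2]1C(CCC1)=[O:6]`. As drawn, Cu1-C4 and Cu1-Br5 form while C4-Br5 breaks. The change drawn is an oxidative addition of an aryl halide to a neutral copper complex.

The aryl partner is a benzene ring with Br5 on C4. Across that ring sits a tetrazolone ring, and a fluorobenzyl group hangs from the tetrazolone ring. A neural network potential named OrbMol v2 yielded energies and geometries. The ligands of Cu1 at the start include dimethylethylenediamine and a deprotonated pyrrolidinone. The diamine holds Cu1 through both of its nitrogens, and each of these carries a methyl group. H3 is bonded to one of them. N2 is the ring nitrogen of the pyrrolidinone, and O6 is the carbonyl oxygen of that ring. In the product Cu1 holds C4, Br5, N2 and the diamine. At the start the two molecules lie together as one complex. The aryl halide is not yet bound to Cu1 at the start, and its approach is part of the climb. All three points were computed with paired spins, as a singlet.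

The drawing leaves several questions open. How far apart are C4 and Br5 at the saddle point? How has the shape around Cu1 changed by the end of the step? Does the contact between H3 and O6 survive? What does the climb cost, and where does the product lie?

Take the atoms that move first. Before the step C4-Br5 is 1.90 Å, at the transition state 2.24 Å, after the step 3.08 Å. Cu1-C4 goes from 2.03 Å in the transition structure to 1.90 Å after the step, and Cu1-Br5 is 2.37 Å at the saddle point and 2.36 Å after the step. The other ligands and the angles at the metal complete the picture. At the saddle point Cu1-N2 is 1.97 Å, after the step 1.89 Å. The angle C4-Cu1-Br5 goes from 61° in the transition state to 92° after the step, and at the saddle point the angle N2-Cu1-C4 is 97°, after the step 82°. Before the step H3···O6 is 1.9 Å, at the transition state 1.9 Å, after the step 2.0 Å.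

The energies complete the answer. OrbMol v2 approximates ωB97M-V/def2-TZVPD; a small network trained at that level on similar steps corrected its electronic energies. The electronic energies hold no zero-point energy. Barriers are counted from the first minimum, as gas-phase electronic energy, unless noted. The step faces a barrier that comes to 20.5 kcal/mol in electronic energy. Only one starting conformer and arrangement of the partners was followed. The same climb carries 19.0 kcal/mol as the free energy of activation at 298 K and one atmosphere (Grimme's treatment of low modes). The correction enters the electronic energy only, and the thermal terms are the potential's own. The second minimum sits 10.1 kcal/mol above the first in electronic energy. In free energy at 298 K the end lies at 8.7 kcal/mol against the start. Only this step of the cycle was calculated. One nitrogen of the chelating ligand is held only loosely by copper once this step has ended.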